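What has to be made and what has to be broken? Reading `CO/[CH:4]=[CH:8]/[CH2:9][O:5][CH:7]=[CH2:1]>>CO[C@H:4]([CH2:1][CH:7]=[O:5])[CH:8]=[CH2:9]`, the bond C1-C4 forms and the bond O5-C9 breaks. Around them the drawn structures shift as well. C7-O5 rises to a double bond, and C9-C8 rises to a double bond. C1-C7 drops to a single bond, and C8-C4 drops to a single bond. The reactant `[CH2:1]=[CH:7][O:5][CH2:9]/[CH:8]=[CH:4]/OC` is an open chain, and so is the product `[CH2:9]=[CH:8][C@@H:4]([CH2:1][CH:7]=[O:5])OC`, an aldehyde that carries a vinyl group and a methoxy group on C4.

What does the saddle point look like? There the reacting atoms C1, C7, O5, C9, C8 and C4 form a ring of six atoms, in a chair shape. The saddle point and the minima on both sides were optimised at B3LYP-D3(BJ)/def2-SVP; every other level is a single point on those geometries.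

Before any height is quoted, a sceptic asks what kind of number it is. Throughout, energies are given in electronic energy at B3LYP-D3(BJ)/def2-SVP in the gas phase, unless something else is named, and a barrier is counted from the reactant at its lowest located minimum.

How high is the climb at the geometry's own level? The calculation gives a barrier of 27.9 kcal/mol in electronic energy above the reactant at its lowest located minimum at B3LYP-D3(BJ)/def2-SVP in the gas phase. And where does the product lie? The calculation gives a reaction energy of -11.0 kcal/mol in electronic energy between the separate, relaxed molecules of the two sides at B3LYP-D3(BJ)/def2-SVP in the gas phase.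

What remains when the same functional is taken without its dispersion term? The calculation then gives a barrier of 31.4 kcal/mol in electronic energy above the reactant at its lowest located minimum at B3LYP/def2-SVP//B3LYP-D3(BJ)/def2-SVP in the gas phase, beside a reaction energy of -9.8 kcal/mol in electronic energy between the separate, relaxed molecules of the two sides at B3LYP/def2-SVP//B3LYP-D3(BJ)/def2-SVP in the gas phase. As the calculation has it, at B3LYP-D3(BJ)/def2-SVP, in electronic energy, the D3(BJ) dispersion term lowers the barrier, counted from the reactant at its lowest located minimum, by 3.5 kcal/mol.

What does another functional with another basis set give? For the product side the calculation gives a reaction energy of -12.3 kcal/mol in electronic energy between the separate, relaxed molecules of the two sides at ωB97X-D/def2-TZVP//B3LYP-D3(BJ)/def2-SVP in the gas phase. For the climb it gives a barrier of 33.8 kcal/mol in electronic energy above the reactant at its lowest located minimum at ωB97X-D/def2-TZVP//B3LYP-D3(BJ)/def2-SVP in the gas phase. How does that number stand against the one from the geometry's own level? By the calculation, going from B3LYP-D3(BJ)/def2-SVP to ωB97X-D/def2-TZVP//B3LYP-D3(BJ)/def2-SVP, in electronic energy in the gas phase, raises the barrier, counted from the reactant at its lowest located minimum, by 5.9 kcal/mol.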